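The question is which bonds change in the step `c1ccc([C:8]#[N+:5][CH2-:9])cc1.NC(=O)[CH:4]=[CH2:1]>>NC(=O)[C@@H:4]1[CH2:9][N:5]=[C:8](c2ccccc2)[CH2:1]1`, and how far its barrier depends on the calculation behind it.

A phenyl group sits on C8 of `c1ccc([C:8]#[N+:5][CH2-:9])cc1`, and C8 bears no hydrogen. N5 stands between C8 and C9 and carries the formal positive charge, while C9 is a methylene end with the formal negative charge. In `NC(=O)[CH:4]=[CH2:1]`, C1 is a terminal methylene carbon, doubly bonded to C4. C4 bears one hydrogen and the amide group, attached through its carbonyl carbon; the amide nitrogen carries two hydrogens.

The step drawn here, read from left to right, is a 1,3-dipolar cycloaddition of a nitrile ylide to an alkene.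

The ylide offers its two ends, C8 and C9, and the alkene offers C1 and C4. The pairing is read from the labels: the carbon with the phenyl group meets the terminal carbon of the alkene, and the methylene end of the ylide meets the carbon with the amide group. Two bonds form, C8-C1 and C9-C4. C1-C4 drops to a single bond. N5 forms no bond to either carbon of the alkene. The triple bond of the drawn ylide is a double bond in the drawn product, between the same two atoms. The amide group and the phenyl group take no part in the bond changes as drawn.

The product `NC(=O)[C@@H:4]1[CH2:9][N:5]=[C:8](c2ccccc2)[CH2:1]1` holds one new five-membered ring of four carbons and one nitrogen, closed by the two new bonds. C1 is a ring methylene between C8 and C4, and C9 a ring methylene between N5 and C4. C4 is a stereocentre, bearing the amide group, one hydrogen, C1 and C9. C8 keeps the phenyl group and carries the ring's carbon-nitrogen double bond.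

Electronic energies in the gas phase, barriers from the complex of the two partners; both levels on geometries from B3LYP-D3(BJ)/def2-SVP. A complex of the two molecules lies 8.9 kcal/mol below them at B3LYP-D3(BJ)/def2-SVP, and the saddle point 3.4 kcal/mol below them: counted from the separated molecules the barrier would be negative, so the barriers here count from the complex. One caution: in a basis of this size each partner borrows the other's basis functions once the two are close, which lowers the complex and the transition state by a few kcal/mol against the separated molecules (basis-set superposition). -0.7 kcal/mol: by so much this step's barrier moves from B3LYP-D3(BJ)/def2-SVP, 5.5 kcal/mol, to B3LYP-D3(BJ)/def2-TZVP, 4.8 kcal/mol. That move has a median of +0.3 kcal/mol in its class (193 steps computed alike) and runs from -0.3 kcal/mol to +0.7 kcal/mol in eight of ten: this step lies under the lower end of that span. Between B3LYP-D3(BJ)/def2-SVP and B3LYP-D3(BJ)/def2-TZVP the class's median move is small, +0.3 kcal/mol: on a next step of this class computed alike it is the allowance that counts: 0.6 kcal/mol around the barrier at B3LYP-D3(BJ)/def2-SVP with the median added, as in eight of ten or more of these steps. On this step itself 5.5 kcal/mol with the median added gives 5.8 kcal/mol, 1.0 kcal/mol from the 4.8 kcal/mol at B3LYP-D3(BJ)/def2-TZVP: outside that allowance; without the median added the miss is 0.7 kcal/mol; this step is one of the 193 steps counted.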